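Two molecules go in, as drawn: `FC(F)[CH2:9][OH:6].Fc1c(F)c(F)c(C[CH:4]=[O:2])c(F)c1F>>FC(F)[CH:9]=[O:6].Fc1c(F)c(F)c(C[CH2:4][OH:2])c(F)c1F`. On the left, H9 is one of the two hydrogens on C9, and C9 also bears O6, which carries H6, and a difluoromethyl group. The partner has C4 as an aldehyde carbon, double-bonded to O2. Next to C4 stands a methylene group, and that links it to a six-membered carbon ring with five fluorines on it.

As drawn, from left to right, this step is an uncatalysed transfer of two hydrogens from an alcohol to a carbonyl group.

Reading the two sides against each other, H9 leaves C9 for C4, and H6 leaves O6 for O2. H9-C4 forms, H6-O2 forms, H9-C9 breaks and O6-H6 breaks. That makes two bonds formed and two broken. C9-O6 rises to a double bond, and C4-O2 drops to a single bond.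

The saddle point and the minima on both sides were optimised at B3LYP-D3(BJ)/def2-SVP. Every other level in these notes is a single point on those geometries. So the open questions are these. How high is the barrier at the level of the optimisation? What does each other level give for this same saddle point? And what does each give for the energy between the two sides?

Unless the sentence names something else, read every energy as electronic energy at B3LYP-D3(BJ)/def2-SVP in the gas phase and every barrier as measured from the separated molecules.

Start with the level of the optimisation, where the calculation gives a barrier of 21.6 kcal/mol in electronic energy above the separated molecules at B3LYP-D3(BJ)/def2-SVP in the gas phase. Beside it stands a reaction energy that comes to 6.8 kcal/mol in electronic energy between the separate, relaxed molecules of the two sides at B3LYP-D3(BJ)/def2-SVP in the gas phase.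

Now swap the basis set and keep the functional's name. On the same geometries the calculation returns a barrier of 27.8 kcal/mol in electronic energy above the separated molecules at B3LYP-D3(BJ)/def2-TZVP//B3LYP-D3(BJ)/def2-SVP in the gas phase. For the two sides it has a reaction energy that comes to 7.1 kcal/mol in electronic energy between the separate, relaxed molecules of the two sides at B3LYP-D3(BJ)/def2-TZVP//B3LYP-D3(BJ)/def2-SVP in the gas phase. In electronic energy in the gas phase, the change from B3LYP-D3(BJ)/def2-SVP to B3LYP-D3(BJ)/def2-TZVP//B3LYP-D3(BJ)/def2-SVP raises the barrier, counted from the separated molecules, by 6.2 kcal/mol.

The same functional name comes back next, this time with a third basis set. What does that level say about the saddle point? It comes out with a barrier of 30.0 kcal/mol in electronic energy above the separated molecules at B3LYP/6-31G(d)//B3LYP-D3(BJ)/def2-SVP in the gas phase. The two sides are separated by a reaction energy that comes to 7.0 kcal/mol in electronic energy between the separate, relaxed molecules of the two sides at B3LYP/6-31G(d)//B3LYP-D3(BJ)/def2-SVP in the gas phase. In electronic energy in the gas phase, the change from B3LYP-D3(BJ)/def2-SVP to B3LYP/6-31G(d)//B3LYP-D3(BJ)/def2-SVP raises the barrier, counted from the separated molecules, by 8.4 kcal/mol.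

Next, another functional on the basis set of the optimisation. Here the saddle point stands at a barrier of 19.7 kcal/mol in electronic energy above the separated molecules at PBE0-D3(BJ)/def2-SVP//B3LYP-D3(BJ)/def2-SVP in the gas phase. The two sides come with a reaction energy that comes to 7.3 kcal/mol in electronic energy between the separate, relaxed molecules of the two sides at PBE0-D3(BJ)/def2-SVP//B3LYP-D3(BJ)/def2-SVP in the gas phase. In electronic energy in the gas phase, the change from B3LYP-D3(BJ)/def2-SVP to PBE0-D3(BJ)/def2-SVP//B3LYP-D3(BJ)/def2-SVP lowers the barrier, counted from the separated molecules, by 1.9 kcal/mol.

One name remains, and the same two questions go to it. For the saddle point the calculation has a barrier of 30.2 kcal/mol in electronic energy above the separated molecules at ωB97X-D/def2-TZVP//B3LYP-D3(BJ)/def2-SVP in the gas phase. For the two sides there is a reaction energy that comes to 7.0 kcal/mol in electronic energy between the separate, relaxed molecules of the two sides at ωB97X-D/def2-TZVP//B3LYP-D3(BJ)/def2-SVP in the gas phase. In electronic energy in the gas phase, the change from B3LYP-D3(BJ)/def2-SVP to ωB97X-D/def2-TZVP//B3LYP-D3(BJ)/def2-SVP raises the barrier, counted from the separated molecules, by 8.6 kcal/mol.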